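`O=[C:6]=[CH:7]F.CC(C)(C)C[CH:9]=[O:2]>>CC(C)(C)C[C@H:9]1[C@H:7](F)[C:6](=O)[O:2]1`

`O=[C:6]=[CH:7]Br.CC(C)(C)C[CH:9]=[O:2]>>CC(C)(C)C[C@@H:9]1[C@@H:7](Br)[C:6](=O)[O:2]1`

Taken from left to right as drawn, the one reaction is a [2+2] cycloaddition of a ketene with a carbonyl compound to a beta-lactone and so is the other.

The fluoro member carries a fluorine atom on C7 where the bromo member carries a bromine atom, and this is the single change between the two reactions. On the left-hand side of each stand two molecules. One is a halogenated ketene: C6 is double-bonded to its oxygen and to C7, and C7 bears the halogen and a hydrogen. The other is an aldehyde, with C9 double-bonded to O2 and carrying a hydrogen and a neopentyl group. The right-hand side of each holds one molecule, a beta-lactone with a four-membered ring. That ring contains two new bonds, C7-C9 and C6-O2. C7-C6 drops to a single bond, and C9-O2 drops to a single bond; no pair of atoms bonded on the left-hand side comes apart. C7 and C9 are stereocentres in the drawn products. The halogen sits directly on C7, an atom whose bonds change, on both sides: at the ketene end next to C6 on the left-hand side, and on the ring carbon between C6 and C9 on the right-hand side.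

Lower means further towards the negative; at 1.0 kcal/mol or less apart, two reaction energies are too close to call; neither kind of energy has structures of its own: structures and harmonic frequencies are those of B3LYP-D3(BJ)/def2-SVP; the level B3LYP-D3(BJ)/def2-SVP and the gas phase are common to the four reaction energies; one definition serves both members: right-hand side less left-hand side, taken between the separate, relaxed molecules of the two sides; each free energy is that of ideal gases at 1 atm and 298.15 K; two molecules end as one in both reactions: translation and rotation are given up for vibration, a loss of entropy that the free energy counts and the electronic energy does not.

The fluoro member's reaction energy in electronic energy amounts to -45.5 kcal/mol, the bromo member's to -37.5 kcal/mol; the two differ by 8.0 kcal/mol, with the fluoro member the lower.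

Taken in free energy, the reaction energy is -26.7 kcal/mol in the fluoro member's case and -18.8 kcal/mol in the bromo member's, so that the fluoro member lies 7.9 kcal/mol lower.

Run the bromo member's reaction forwards and the fluoro member's backwards, on paper: the energy of that exchange is the bromo member's reaction energy less the fluoro member's.

Between electronic energy and free energy the shifts in reaction energy are +18.8 kcal/mol for the fluoro member, +18.7 kcal/mol for the bromo member; the difference reads +8.0 kcal/mol in electronic energy and +7.9 kcal/mol in free energy and so changes by 0.1 kcal/mol.

The count for this class covers 461 pairs built from 357 reactions: the median shift of a reaction energy is 18.1 kcal/mol in size, the median change of a difference 0.3 kcal/mol; eight in ten differences change by 0.7 kcal/mol or less; 393 pairs can be ranked in electronic energy, and in free energy the ranking is unchanged in 378, reversed in none and lost, as too close, in 15; this pair was itself counted.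

Looking ahead to the next pair of this class, take the difference as it stands in electronic energy and use that value in free energy: eight pairs out of ten stay within 0.7 kcal/mol; the ranking is kept in 378 of 393 ranked pairs; for a single reaction energy the median shift is 18.1 kcal/mol, two times the difference's 0.3 kcal/mol or more; what is measured is the change of the kind of energy, not the error of the harmonic treatment.

Held against that rule, this pair's difference changes by 0.1 kcal/mol, within the rule's 0.7 kcal/mol; the ranking is the same both times: the fluoro member lies lower in electronic energy and in free energy.

How often such an estimate holds was counted on some computed cases of the class; for further cases it may hold less often.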